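The pair, for later:

`C[C:9]#[C:3]C.Fc1c(F)c(F)c([S:6][OH:2])c(F)c1F>>C/[CH:9]=[C:3](\C)[S@:6](c1c(F)c(F)c(F)c(F)c1F)=[O:2]`

`C[C:9]#[C:3]C.C[S:6][OH:2]>>C/[CH:9]=[C:3](\C)[S@@:6](C)=[O:2]`

As drawn, from left to right, either reaction is a syn addition of a sulfenic acid to an alkyne over five centres, giving the vinyl sulfoxide.

The single change between the two structures is the group on S6. In the pentafluorophenyl member, S6 carries a phenyl ring with fluorine on each of its five remaining ring carbons; in the methyl member, S6 carries a methyl group. Nothing else in the drawing differs.

The alkyne partner is one and the same molecule in both reactions: a four-carbon chain with the triple bond C9-C3 in the middle and a methyl group on each of its two carbons. The other partner is a sulfenic acid, with S6 bonded to O2, O2 bonded to H2, and the varied group on S6.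

Same bond changes in both reactions: C9-H2 and C3-S6 form, and O2-H2 breaks. C9-C3, a triple bond in the alkyne, is drawn as a double bond in the product. The five centres are C9, C3, S6, O2 and H2.

Position of the varied group: directly on S6, an atom that takes a new bond. Its own bond to S6 is neither made nor broken.

Products: two vinyl sulfoxides. S6 is double-bonded to O2 and bonded to C3 and the varied group. C3 also carries a methyl group, and C9 carries the former H2 and the other methyl group.

The energies in both media rest on the geometries optimised in the gas phase; at 1.0 kcal/mol or less a gap counts as too close to call; the barriers are told in electronic energy, all of them at B3LYP-D3(BJ)/def2-SVP; the two barriers have one kind of zero: the separated molecules. The pentafluorophenyl member's barrier stands at 12.9 kcal/mol and the methyl member's at 11.2 kcal/mol in the gas phase, a gap of 1.7 kcal/mol with the methyl member as the lower. In a conductor-like polarizable continuum model of acetonitrile one finds a barrier of 14.9 kcal/mol for the pentafluorophenyl member and of 13.8 kcal/mol for the methyl member, a gap of 1.1 kcal/mol with the methyl member as the lower. The pentafluorophenyl member's barrier moves by +2.0 kcal/mol from the gas phase to the conductor-like model of acetonitrile, the methyl member's by +2.6 kcal/mol: the gap (the methyl member's barrier less the pentafluorophenyl member's) goes from -1.7 kcal/mol to -1.1 kcal/mol and so moves by 0.6 kcal/mol. With 212 pairs of 169 reactions of this class counted, 2.8 kcal/mol is the median size of a barrier's move and 0.3 kcal/mol that of a gap's; eight of ten gaps move by 0.8 kcal/mol or less; among the 99 pairs with a called gap in the gas phase the order is the same in the conductor-like model of acetonitrile for 84, the other way round for none and too close to call for 15; this pair is among those counted. Turning to a further pair of the class, the estimate of the gap in the conductor-like model of acetonitrile is the gap in the gas phase, to within 0.8 kcal/mol in eight cases of ten; the barriers themselves move at least twice as far: 2.8 kcal/mol in the median against 0.3 kcal/mol; what is counted is how the change of medium carries through a pair, not the error of the continuum model. The gap of this pair moves by 0.6 kcal/mol, which lies within the 0.8 kcal/mol of eight in ten; the pair's order holds: the methyl member has the lower barrier in the gas phase and in the conductor-like model of acetonitrile.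

How often such an estimate holds was counted on some computed cases of the class; for further cases it may hold less often.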